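If all I have are the two structures of this step, how close can I come to its barrier and its transition state?

Let us follow someone who tried. The forecaster had the structures, the list of bonds that change, the level, the medium and the question; no number of the calculation reached it. The drawn reaction is `C/[C:5](=[CH:7]/[C:9](c1cccc(C(F)(F)F)c1)=[O:4])[O:6][SiH3:3]>>C[C:5](/[CH:7]=[C:9](/c1cccc(C(F)(F)F)c1)[O:4][SiH3:3])=[O:6]`. As drawn, from left to right, this step is a 1,5-shift of a silyl group between the two oxygens of a silyl enol ether of a 1,3-dicarbonyl compound.

Read the drawing first. On the left, Si3 sits on O6, and O4 is the carbonyl oxygen on C9. On the right, Si3 sits on O4, and O6 is the carbonyl oxygen on C5. So the O6-Si3 bond breaks and the O4-Si3 bond forms. The C7-C5 bond drops to a single bond and the C9-C7 bond rises to a double bond. The C5-O6 bond rises to a double bond and the O4-C9 bond drops to a single bond. The methyl group stands on C5, and the aryl ring with its trifluoromethyl group stands on C9.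

The forecaster pictured silicon bound to both oxygens at once. It reasoned that silicon would accommodate such a bridge easily. The forecaster reasoned that the trifluoromethyl group would make O4 a slightly weaker acceptor for silicon, which should raise the barrier a little. The forecaster thought that conjugation of the aryl ring gained on the product side would roughly compensate for the conjugation lost on the reactant side. The step should then be close to thermoneutral, and the transition state should lie near the middle of the path. Both silicon-oxygen contacts should be stretched to a similar length there, and the forming one should be a little longer, since O4 would be the less basic oxygen. The forecaster assumed that entropy would stay essentially unchanged on the way to the saddle point, since the chelating geometry should already be preorganized.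

Now to the saddle point itself, which the calculation locates with a single imaginary frequency of 260i cm-1. Start with the bond that breaks: the optimised reactant has an O6-Si3 distance of 1.73 Å at the reactant end of the path. At the saddle point comes an O6-Si3 distance of 1.89 Å at the transition state, and the forecast of 1.88 Å for O6-Si3 came out 0.01 Å too short, which counts as a hit. Turn next to the bond that forms, where the optimised product has an O4-Si3 distance of 1.73 Å at the product end of the path. The saddle point has an O4-Si3 distance of 1.90 Å at the transition state. The forecast of 1.93 Å for O4-Si3 came out 0.03 Å too long, which counts as a hit.

How far have the bonds come? Here charges are IAO charges and bond orders are Wiberg bond orders in the IAO basis, at B3LYP-D3(BJ)/def2-SVP. The two bonds to silicon carry a bond order of 0.47 for O4-Si3 at the transition state and a bond order of 0.48 for O6-Si3. Within the carbon chain we find a bond order of 1.34 for C9-C7 and a bond order of 1.35 for C7-C5. The two carbon-oxygen bonds show a bond order of 1.39 for C5-O6 and a bond order of 1.37 for O4-C9. O4-Si3 stands at 60% of its change in bond order, and O6-Si3 stands at 40% of its change in bond order. On average the two forming and breaking bonds stand at 50% of their change in bond order, with a synchronicity of 0.80 at the transition state. O4-Si3 makes up 50% of the stretching of the two forming and breaking bonds in the imaginary mode, and O6-Si3 makes up 50% of the stretching of the two forming and breaking bonds in the imaginary mode. The blind forecast that the transition state would be central holds: the saddle point is central.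

Look at the charges next, each atom at both points. Silicon carries 0.87 e on Si3 at the reactant end of the path and 0.85 e on Si3 at the transition state. The departure oxygen has -0.52 e on O6 at the reactant end of the path and -0.47 e on O6 at the transition state. The receiving oxygen has -0.45 e on O4 at the reactant end of the path and -0.47 e on O4 at the transition state.

What remains is the energy. Here barriers are counted from the minimum at the reactant end of the path; unless something else is named they are given in free energy (harmonic, 1 M), in the gas phase, at ωB97X-D/def2-TZVP//B3LYP-D3(BJ)/def2-SVP. The step as a whole comes with a 0.6 kcal/mol reaction energy in free energy (harmonic, 1 M) between the minima at the two ends of the path at ωB97X-D/def2-TZVP//B3LYP-D3(BJ)/def2-SVP in the gas phase. The climb to the saddle point comes out as a barrier of 5.9 kcal/mol in free energy (harmonic, 1 M) above the minimum at the reactant end of the path at ωB97X-D/def2-TZVP//B3LYP-D3(BJ)/def2-SVP in the gas phase. The blind forecast of 18.0 kcal/mol for the barrier in free energy (harmonic, 1 M) above the minimum at the reactant end of the path at ωB97X-D/def2-TZVP//B3LYP-D3(BJ)/def2-SVP in the gas phase came out 12.1 kcal/mol too high.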